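Start with the drawing: `COC(=O)[C:2]1=[C:7](c2ccc(Cl)cc2)[CH2:9][C:6](=O)[O:1][CH2:5]1>>COC(=O)[C:2]([C:7](c1ccc(Cl)cc1)=[CH2:9])=[CH2:5].O=[C:6]=[O:1]`. A methyl ester group sits on C2 and a para-chlorophenyl group on C7, and these two carbons are the ends of the ring double bond. Next to C7 stands C9, a plain methylene that ties the alkene to C6, the lactone carbonyl carbon. Next to C2 stands C5, another methylene, and it carries the ring oxygen O1. The starting material is a lactone: a ring of six atoms, five carbons and one oxygen, with a carbonyl group on it and one carbon-carbon double bond in it. Nothing comes in from outside; one molecule falls into two. C9-C6 breaks and C5-O1 breaks, and the ring opens at both places. C6 leaves with O1 and its carbonyl oxygen as carbon dioxide, in which O1-C6 rises to a double bond. The other fragment is an open-chain diene, and what is new in it is a pair of terminal methylene carbons: C9-C7 rises to a double bond, C2-C5 rises to a double bond, and C7-C2, the old ring double bond, drops to a single bond.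

We have computed 38 reactions of this reaction's class ourselves and counted them into a card (a summary in numbers, counted over reactions of one class); as drawn, each of them is a retro-hetero-Diels-Alder loss of carbon dioxide from a 3,6-dihydro-2-pyranone to a diene; these reactions all start from a 3,6-dihydro-2-pyranone with groups at positions 4 and 5, at least one of them an aryl or hetaryl group. The level is ωB97M-V/def2-TZVP//B3LYP-D3(BJ)/def2-SVP in the gas phase, the energies are electronic, and a barrier counts from the minimum at the reactant end of the path. On the card the middle eight tenths of the barriers run from 43.0 kcal/mol to 48.5 kcal/mol, around a median of 44.5 kcal/mol. As an estimate for a member left out, the median of the others has a mean absolute error of 1.7 kcal/mol; for 71% of the members it lies within two kcal/mol. The other members' median gives this reaction 44.6 kcal/mol. Computed for this reaction itself, the barrier is 44.4 kcal/mol. This barrier lies inside the span in which eight of ten of the card's barriers lie. The estimate missed by 0.2 kcal/mol, too high; that is smaller than the card's mean error of 1.7 kcal/mol. At the saddle point, C9-C6 measures 1.70 Å to 1.78 Å in eight of ten of the card's reactions, 1.75 Å by the card's estimate and 1.75 Å in the calculation; C5-O1 measures 2.17 Å to 2.25 Å in eight of ten of the card's reactions, 2.22 Å by the card's estimate and 2.23 Å in the calculation.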